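`C[C:7](C)=[N+:6]=[N-:5].C[N:3]=[CH2:9]`

Two methyl groups sit on C7, the carbon end of the diazo compound `CC(C)=[N+]=[N-]`, and one methyl group sits on N3, the nitrogen of the imine `[CH2:9]=[N:3]C`. C9, the other atom of the imine double bond, is a methylene end with two hydrogens. With its atoms labelled, the reaction as drawn is `C[C:7](C)=[N+:6]=[N-:5].C[N:3]=[CH2:9]>>C[C:7]1(C)[N:6]=[N:5][N:3](C)[CH2:9]1`. The step drawn here, read from left to right, is a 1,3-dipolar cycloaddition of a diazo compound to an imine. In the diazo compound, C7, N6 and N5 form a chain of three atoms: C7 is double-bonded to N6, and N6 is double-bonded to N5. N6 carries a formal positive charge and N5 a formal negative charge. C7 has no hydrogen, and its two remaining bonds go to the methyl carbons. N5 is the end of the chain and bears no substituent. The imine has no formal charges: N3 is double-bonded to C9, and its remaining bond goes to the methyl group. The reacting atoms of the diazo compound are therefore the two ends of its chain, C7 and N5, and those of the imine are the two atoms of its double bond, C9 and N3. Two bonds form, one between two carbons and one between two nitrogens: C7-C9 and N5-N3. C7-N6 drops to a single bond, and C9-N3 drops to a single bond. The methyl groups and the hydrogens on C9 take part in no bond change. New in the product `C[N:3]1[CH2:9][C:7](C)(C)[N:6]=[N:5]1` is a ring of five atoms, closed through both new bonds: C7 bears its two methyl groups, C9 its two hydrogens and N3 its methyl group, while N6 and N5, joined by the double bond of the ring, carry no formal charge and no substituent. In this class two molecules meet at the saddle point; level, geometries and harmonic frequencies: B3LYP-D3(BJ)/def2-SVP, gas phase; both barriers count from the separated molecules. The energy that vibrations keep at absolute zero, the zero-point energy, differs between starting point and saddle point: that difference is added. A correction of +1.7 kcal/mol leads from 11.5 kcal/mol in electronic energy to 13.2 kcal/mol with zero-point energy. Four in five of 54 counted reactions of the class show a correction from +1.2 kcal/mol to +2.1 kcal/mol, median +1.7 kcal/mol. Adding 1.7 kcal/mol to the electronic barrier of each of these reactions gave the one with zero-point energy to within 0.5 kcal/mol in at least four cases in five: the margin to keep. Here: 11.5 kcal/mol plus 1.7 kcal/mol makes 13.2 kcal/mol, against 13.2 kcal/mol computed: 0.0 kcal/mol apart, inside the margin.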